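What happens between these two small molecules, and how high is the barrier?

Let us start from the drawing, `[H]/[N:7]=[CH:1]/OC.N[CH:9](O)[OH:6]>>N[C:9](O)=[O:6].CO[CH2:1][NH2:7]`. In the molecule on the left, C1 bears a hydrogen and a methoxy group and stands double-bonded to N7, which carries one hydrogen of its own. In its partner, C9 bears H9, an amino group, a hydroxyl group and a further hydroxyl group, whose oxygen is O6 and whose hydrogen is H6. This step is classed by the bonds that change in it: a carbon-hydrogen bond forms, a hydrogen-nitrogen bond forms, a carbon-hydrogen bond breaks, a hydrogen-oxygen bond breaks, a carbon-oxygen single bond becomes a double bond and a carbon-nitrogen double bond becomes a single bond; the other members are steps that start from two molecules, taken from a public data set and computed anew, that share this pattern. For the class it counts which bonds change and which of them share an atom, nothing else in the molecules; no member has more than 8 non-hydrogen atoms.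

Of the two molecules, `[H]/[N:7]=[CH:1]/OC` is methyl formimidate, and `N[CH:9](O)[OH:6]` is a single carbon with one amino and two hydroxyl groups and one hydrogen. Two bonds break, C9-H9 and O6-H6, and two form, H9-C1 and H6-N7: H9 passes to C1 and H6 passes to N7, in the same step. C9-O6 rises to a double bond, and C1-N7 drops to a single bond. At the saddle point the reacting atoms form a ring of six atoms: C1, N7, H6, O6, C9 and H9. The products are carbamic acid, `N[C:9](=[O:6])O`, with O6 now a carbonyl oxygen on C9, and `CO[CH2:1][NH2:7]`, whose C1 now bears two hydrogens, a methoxy group and N7, an amino nitrogen holding the former H6.

On geometries from B3LYP-D3(BJ)/def2-SVP throughout: electronic energies in the gas phase, with barriers from the separated molecules. At B3LYP/def2-SVP this step's barrier is 26.6 kcal/mol, at B3LYP-D3(BJ)/def2-SVP 21.2 kcal/mol: a move by -5.4 kcal/mol. Eight of ten of the 31 steps of its class computed alike show a move between -5.7 kcal/mol and -3.8 kcal/mol, with a median of -4.7 kcal/mol: this step lies inside that span. The barrier at B3LYP-D3(BJ)/def2-SVP of a next step computed alike is estimated by its barrier at B3LYP/def2-SVP with the class's median added, give or take 1.0 kcal/mol: of the steps counted, eight of ten or more bear that out. If nothing is added, this step's barrier at B3LYP/def2-SVP is 5.4 kcal/mol off the one at B3LYP-D3(BJ)/def2-SVP; the sum with the median, 21.9 kcal/mol, is 0.7 kcal/mol off, within the allowance. This step is itself among the 31 steps counted.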